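I start with one pair of molecules, the diene `CS/[CH:8]=[CH:7]/[CH:6]=[CH2:2]` and the aldehyde `COC(=O)C[CH:5]=[O:4]`. They can join in more than one way. C8 carries the sulfur group, C2 is the bare methylene end, and the aldehyde offers C5 and O4. Two bonds form on every path, and a six-membered ring closes. The fork lies in which end of the diene meets which end of the carbonyl.

Drawn in full, the ortho pairing is `CS/[CH:8]=[CH:7]/[CH:6]=[CH2:2].COC(=O)C[CH:5]=[O:4]>>COC(=O)C[C@@H:5]1[C@@H:8](SC)[CH:7]=[CH:6][CH2:2][O:4]1`. There C8-C5 forms and C2-O4 forms. The meta pairing is `CS/[CH:8]=[CH:7]/[CH:6]=[CH2:2].COC(=O)C[CH:5]=[O:4]>>COC(=O)C[C@H:5]1[CH2:2][CH:6]=[CH:7][C@@H:8](SC)[O:4]1`. There C2-C5 forms and C8-O4 forms. Each pairing goes by two names. Ortho gives `COC(=O)C[C@H:5]1[O:4][CH2:2][CH:6]=[CH:7][C@@H:8]1SC` by exo and `COC(=O)C[C@H:5]1[O:4][CH2:2][CH:6]=[CH:7][C@H:8]1SC` by endo. Meta gives `COC(=O)C[C@H:5]1[CH2:2][CH:6]=[CH:7][C@@H:8](SC)[O:4]1` by endo and `COC(=O)C[C@@H:5]1[CH2:2][CH:6]=[CH:7][C@@H:8](SC)[O:4]1` by exo. On all four paths C5-O4, C2-C6 and C7-C8 drop to single bonds, and C6-C7 rises to a double bond.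

Three questions are open. How far have the new bonds come at each transition state? How high is each barrier? Does the choice of pairing or the choice of exo and endo separate the barriers?

I need one term for the progress of a bond. By bond order is meant the Wiberg bond order in the IAO basis, at B3LYP-D3(BJ)/def2-SVP.

I take the exo ortho path now. Its optimised structure has 2.11 Å for C8-C5 and 1.95 Å for C2-O4 at the transition state of the exo ortho path. On average the two forming bonds stand at 44% of their change in bond order. I also note a synchronicity of 0.97 at the transition state of the exo ortho path.

Next comes the endo ortho path, with 2.09 Å for C8-C5 and 1.95 Å for C2-O4 at the transition state of the endo ortho path. On average the two forming bonds stand at 43% of their change in bond order. The calculation adds a synchronicity of 0.96 at the transition state of the endo ortho path.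

I move to the other pairing. The endo meta path has 1.90 Å for C2-C5 and 2.27 Å for C8-O4 at the transition state of the endo meta path. On average the two forming bonds stand at 40% of their change in bond order. Here I read a synchronicity of 0.58 at the transition state of the endo meta path.

The exo meta path remains, and it shows 1.95 Å for C2-C5 and 2.22 Å for C8-O4 at the transition state of the exo meta path. On average the two forming bonds stand at 39% of their change in bond order. Its geometry carries a synchronicity of 0.63 at the transition state of the exo meta path.

Now the energies, all from one common zero. Here the level is ωB97M-V/def2-TZVP//B3LYP-D3(BJ)/def2-SVP in the gas phase, energies are told in electronic energy and a barrier is measured from the separated molecules, save where something else is named. The calculation places the four paths in rising order of the barrier in electronic energy above the separated molecules at ωB97M-V/def2-TZVP//B3LYP-D3(BJ)/def2-SVP in the gas phase: the exo meta path, 17.2 kcal/mol, and the endo meta path, 17.8 kcal/mol, about the same; the exo ortho path, 23.9 kcal/mol, and the endo ortho path, 24.7 kcal/mol, about the same. The series shows a range of 7.5 kcal/mol between the lowest and the highest value of the barrier in electronic energy above the separated molecules at ωB97M-V/def2-TZVP//B3LYP-D3(BJ)/def2-SVP in the gas phase in the series.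

I set the two meta paths side by side. The barrier in electronic energy above the separated molecules at ωB97M-V/def2-TZVP//B3LYP-D3(BJ)/def2-SVP in the gas phase of the exo meta path and that of the endo meta path lie 0.6 kcal/mol apart, which counts as about the same. The exo meta path and the endo meta path lie too close to name a winner.

I cross to the ortho pairing and compare its paths one at a time. The barrier in electronic energy above the separated molecules at ωB97M-V/def2-TZVP//B3LYP-D3(BJ)/def2-SVP in the gas phase of the exo meta path lies 6.7 kcal/mol below that of the exo ortho path. The barrier in electronic energy above the separated molecules at ωB97M-V/def2-TZVP//B3LYP-D3(BJ)/def2-SVP in the gas phase of the exo meta path lies 7.5 kcal/mol below that of the endo ortho path.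

Where on the path does each transition state stand? For the ortho pairing, the transition state of the exo ortho path is central, and the transition state of the endo ortho path is central. For the meta pairing, the transition state of the endo meta path is early, and the transition state of the exo meta path is early.

Which new bond has come further on the meta paths? C2-C5 is further along than C8-O4 at the transition state of the endo meta path. On the exo partner, C2-C5 is further along than C8-O4 at the transition state of the exo meta path.

Now the products. The calculation places the four of them in rising order of the reaction energy in electronic energy between the separate, relaxed molecules of the two sides at ωB97M-V/def2-TZVP//B3LYP-D3(BJ)/def2-SVP in the gas phase: the exo meta path, -32.4 kcal/mol; the endo ortho path, -30.1 kcal/mol, and the endo meta path, -29.7 kcal/mol, about the same; the exo ortho path, -28.0 kcal/mol.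

Does the reaction energy go along with the barrier here?

Among the four paths, in every pair that differs in both, the lower barrier in electronic energy above the separated molecules at ωB97M-V/def2-TZVP//B3LYP-D3(BJ)/def2-SVP in the gas phase goes with the lower reaction energy between the separate, relaxed molecules of the two sides; in one further pair the barrier differs though the reaction energy does not.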